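Start with what you can read off the two reactants, `C[C:5]1(C)[O:8][CH:1]=[C:2]1C(=O)C(F)(F)F` and `CCC[C:2]1=[CH:1][O:8][C:5]1(C)C`. Each holds a four-membered ring with one oxygen and one carbon-carbon double bond in it. In both, C5 carries two methyl groups and C1 carries a hydrogen. The difference sits on C2: a trifluoroacetyl group in one molecule, a propyl group in the other.

What happens to such a ring? The reactions as drawn are `C[C:5]1(C)[O:8][CH:1]=[C:2]1C(=O)C(F)(F)F>>C[C:5](C)=[C:2](C(=O)C(F)(F)F)[CH:1]=[O:8]` for the trifluoroacetyl member and `CCC[C:2]1=[CH:1][O:8][C:5]1(C)C>>CCC[C:2]([CH:1]=[O:8])=[C:5](C)C` for the propyl member. O8-C5 breaks, O8-C1 rises to a double bond, C2-C5 rises to a double bond and C1-C2 drops to a single bond.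

Where, then, does the varied group stand? On C2, which keeps its three neighbours throughout and stands right next to C5, an end of the bond that breaks. Now you can ask your questions. How high is the barrier for each member? How long is O8-C5 at each transition state? What charge sits on C5 and on O8?

Now for the energies: what follows is electronic energy at ωB97M-V/def2-TZVP on geometries from B3LYP-D3(BJ)/def2-SVP in the gas phase wherever nothing else is named, with each barrier counted from the reactant at its lowest located minimum. For the swap on C2, in the calculation, from the trifluoroacetyl member to the propyl member the barrier in electronic energy above the reactant at its lowest located minimum at ωB97M-V/def2-TZVP//B3LYP-D3(BJ)/def2-SVP in the gas phase goes up by 7.2 kcal/mol, from 22.4 kcal/mol to 29.6 kcal/mol.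

For the transition states, one convention: by bond order is meant the Wiberg bond order in the IAO basis, by charge the IAO charge, at B3LYP-D3(BJ)/def2-SVP. Begin with the bond that breaks, O8-C5, which ends at the carbon beside the varied group. O8-C5 at the transition state of the propyl member, 2.07 Å, is shorter than that bond at the transition state of the trifluoroacetyl member, 2.14 Å. Where does each saddle point stand along its path? The transition state of the trifluoroacetyl member is late, and the transition state of the propyl member is central. Where does each step end once the ring has opened? The reaction energy in electronic energy between the reactant and the product, each at its lowest located minimum at ωB97M-V/def2-TZVP//B3LYP-D3(BJ)/def2-SVP in the gas phase for the trifluoroacetyl member, -10.4 kcal/mol, is higher than that for the propyl member, -18.5 kcal/mol.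

Back to the transition states, and to the two atoms that part company. What sits on O8? The charge on O8 at the transition state of the propyl member, -0.48 e, is more negative than that at the transition state of the trifluoroacetyl member, -0.43 e. And on C5, next to the group on C2? The charge on C5 at the transition state of the trifluoroacetyl member, 0.32 e, is more positive than that at the transition state of the propyl member, 0.26 e. Does the charge on C5 go along with the barrier here? In this pair the lower barrier in electronic energy above the reactant at its lowest located minimum at ωB97M-V/def2-TZVP//B3LYP-D3(BJ)/def2-SVP in the gas phase goes with the more positive charge on C5 at the transition state.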